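The forecaster could see the drawing and the list of bonds that change, but it could see no number from any calculation. Energies, charges and distances were all hidden from it. The step as drawn is `C/[C:2](=[CH:1]/[C:8](c1ccc([N+](=O)[O-])cc1)=[O:7])[O:4][CH:5]=O>>C[C:2](/[CH:1]=[C:8](/c1ccc([N+](=O)[O-])cc1)[O:7][CH:5]=O)=[O:4]`. As drawn, from left to right, this step is a 1,5-shift of an acyl group between the two oxygens of an enol ester of a 1,3-dicarbonyl compound.

Read the drawing as a chemist would, and follow the formyl carbon. On the left, C2 carries a methyl group and O4, and O4 carries the formyl carbon C5. C2 is double-bonded to C1, and C1 is joined to C8, which holds the ketone oxygen O7 and a nitrophenyl ring. On the right, C5 sits on O7, and C2 is now a ketone carbon with O4 as its oxygen and the methyl group still in place. So O7-C5 forms and O4-C5 breaks. In the drawing C8-C1 rises to a double bond and C2-O4 rises to a double bond. O7-C8 drops to a single bond and C1-C2 drops to a single bond.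

The forecaster pictured C5 going roughly tetrahedral at the transition state and partly bonded to both oxygens. It reasoned that the main cost would be bending the formyl group out of conjugation and building that tetrahedral carbon. It judged this neutral shift feasible but not fast. The forecaster reasoned that two chemically similar oxygens should give nearly equal carbon-oxygen distances at the transition state. It expected O4-C5 to be marginally shorter than O7-C5. The forecaster concluded that the transition state would be central.

The calculation locates a saddle point with a single imaginary frequency of 350i cm-1. Start with the bond that has to go. The reactant has O4-C5 at 1.37 Å at the reactant end of the path. Then the saddle point shows O4-C5 at 1.69 Å at the transition state. The forecast of 1.95 Å for O4-C5 was 0.26 Å too long.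

The bond that has to form comes next, and the saddle point has O7-C5 at 1.68 Å. The forecast of 2.00 Å for O7-C5 was 0.32 Å too long. O7-C5 at the transition state, 1.68 Å, and O4-C5, 1.69 Å, are about the same. The finished bond comes to O7-C5 at 1.38 Å at the product end of the path.

Bond orders are Wiberg bond orders in the IAO basis and charges are IAO charges, at B3LYP-D3(BJ)/def2-SVP. At the saddle point the two bonds in play show an O7-C5 bond order of 0.53 at the transition state and an O4-C5 bond order of 0.52. The framework on the side of O7 shows an O7-C8 bond order of 1.35 and a C8-C1 bond order of 1.36. On the side of O4 stand a C1-C2 bond order of 1.34 and a C2-O4 bond order of 1.40.

How far has each bond moved on its way? O7-C5 stands at 52% of its change in bond order, and O4-C5 stands at 49% of its change in bond order. On average the two forming and breaking bonds stand at 51% of their change in bond order, with a synchronicity of 0.97 at the transition state. Now the place of the saddle point on the path. The blind forecast that the transition state would be central holds: the transition state is central. O7-C5 and O4-C5 are about equally far along at the transition state. Along the path the bonds change in one stage, and along the path O7-C5 and O4-C5 change together. Of the stretching of the two forming and breaking bonds in the imaginary mode, O7-C5 makes up 48%.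

The atoms of the shift can be followed by their charges. The receiving oxygen has -0.43 e on O7 at the reactant end of the path, then -0.37 e on O7 at the transition state. The departing oxygen has -0.32 e on O4 at the reactant end of the path, then -0.36 e on O4 at the transition state. The carbon in transit has 0.42 e on C5 at the reactant end of the path, then 0.42 e on C5 at the transition state.

That leaves the energy of the step. Barriers are counted from the reactant at its lowest located minimum; unless something else is named they are given in free energy (harmonic, 1 atm), in the gas phase, at ωB97M-V/def2-TZVP//B3LYP-D3(BJ)/def2-SVP. The step comes with a reaction energy of 0.2 kcal/mol in free energy (harmonic, 1 atm) between the separate, relaxed molecules of the two sides at ωB97M-V/def2-TZVP//B3LYP-D3(BJ)/def2-SVP in the gas phase.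

A look at the surroundings is the next thing a synthetic chemist would ask for. Going from the gas phase to the SMD (solvation model based on density) continuum model of acetonitrile at B3LYP-D3(BJ)/def2-SVP, in electronic energy, moves the barrier, counted from the reactant at its lowest located minimum, by 0.3 kcal/mol, which counts as about the same. Going from the gas phase to the SMD (solvation model based on density) continuum model of toluene at B3LYP-D3(BJ)/def2-SVP, in electronic energy, moves the barrier, counted from the reactant at its lowest located minimum, by 0.4 kcal/mol, which counts as about the same.

Now the height of the climb across the functionals. With the saddle point and the minima on both sides kept as optimised at B3LYP-D3(BJ)/def2-SVP, the barrier in free energy (harmonic, 1 atm) above the reactant at its lowest located minimum in the gas phase comes to 11.4 kcal/mol at B3LYP-D3(BJ)/def2-SVP, 10.8 kcal/mol at B3LYP-D3(BJ)/6-31G(d), 10.8 kcal/mol at B3LYP-D3(BJ)/def2-TZVP, 14.4 kcal/mol at M06-2X/def2-TZVP and 12.7 kcal/mol at ωB97M-V/def2-TZVP. The blind forecast of 28.0 kcal/mol for the barrier in free energy (harmonic, 1 atm) above the reactant at its lowest located minimum at ωB97M-V/def2-TZVP//B3LYP-D3(BJ)/def2-SVP in the gas phase was 15.3 kcal/mol too high.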